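`CC[CH2:9]/[CH:11]=[CH:3]\[CH:2]=[CH:4]/[C:7](C(=O)OC)=[CH2:5]`

Start with the groups on the reacting atoms. C9 is a methylene carbon carrying an ethyl group, H9 and a second hydrogen, and it is joined to C11. At the other end of the chain, C5 is a methylene end with two hydrogens, double-bonded to C7, and C7 carries the methyl ester group. Here is the reaction as drawn: `CC[CH2:9]/[CH:11]=[CH:3]\[CH:2]=[CH:4]/[C:7](C(=O)OC)=[CH2:5]>>CC/[CH:9]=[CH:11]/[CH:3]=[CH:2]\[CH:4]=[C:7](\C(=O)OC)[CH3:5]`. As drawn, from left to right, this step is a [1,7]-sigmatropic hydrogen shift.

What lies between C9 and C7? Four carbons, C11, C3, C2 and C4, each with one hydrogen and no other substituent. The reactant has double bonds between C11 and C3, between C2 and C4, and between C7 and C5, with single bonds at C3-C2 and C4-C7 linking them. Neither molecule holds a ring, and the ester group keeps all its bonds.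

Which bonds change? The H9-C9 bond breaks and the H9-C5 bond forms, so H9 leaves one end of a stretch of seven carbons and arrives at the other. And the carbon skeleton? Every bond along that stretch changes its order. C9-C11 rises to a double bond, C3-C2 rises to a double bond and C4-C7 rises to a double bond, while C11-C3, C2-C4 and C7-C5 each drops to a single bond. In the product, C5 is a methyl group holding the former H9, C7 bears that methyl group and the ester group, and C9 bears the ethyl group and a single hydrogen.

Gas phase, electronic energies, barriers from the reactant at its lowest located minimum; the geometries come from B3LYP-D3(BJ)/def2-SVP. 14.0 kcal/mol at B3LYP-D3(BJ)/def2-SVP, 15.9 kcal/mol at B3LYP-D3(BJ)/def2-TZVP: this step's barrier moves by +1.9 kcal/mol between the two. That move has a median of +2.2 kcal/mol in its class (210 steps computed alike) and runs from +1.7 kcal/mol to +2.8 kcal/mol in eight of ten: this step lies inside that span. Add the class's median to a barrier at B3LYP-D3(BJ)/def2-SVP: in eight of ten or more of these steps the sum lay within 0.6 kcal/mol of the barrier at B3LYP-D3(BJ)/def2-TZVP; on a next step of the class allow for as much. This step's own sum, 16.2 kcal/mol, misses its barrier at B3LYP-D3(BJ)/def2-TZVP by 0.3 kcal/mol: within the allowance; taken as it is, the barrier at B3LYP-D3(BJ)/def2-SVP misses that at B3LYP-D3(BJ)/def2-TZVP by 1.9 kcal/mol; this step is itself among the 210 steps counted.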